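In `CC(=O)[C@@H:6]1[O:5][CH2:3]1` the three-membered epoxide ring consists of C6, O5 and C3. C6 carries the acetyl group and one hydrogen atom; C3 is the methylene carbon of the ring, and H3 is one of its two hydrogen atoms. O5 bridges the two carbons. The product, `CC(=O)[CH2:6][O+:5]=[CH-:3]`, is an open chain: C6 is now a methylene carbon between the acetyl group and O5, while C3 keeps a single hydrogen atom, is drawn with a formal negative charge, and is joined only to O5, which is drawn with a formal positive charge.

Comparing the two drawings fixes what has to happen. C6-C3 breaks, and the epoxide ring is opened at its carbon-carbon edge. C3-H3 breaks and C6-H3 forms, so the hydrogen atom passes from one former ring carbon to its neighbour. C3-O5, single in the epoxide, rises to a double bond in the drawn product. At the saddle point three of the four named atoms form a ring, and a bond that changes lies outside it.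

The structures of the saddle point and of the minima on both sides were optimised at B3LYP-D3(BJ)/def2-SVP in the gas phase; the other two levels considered are single points on those structures. Two questions are open. How high is the barrier for a step that cuts a ring bond and moves a hydrogen atom to give a product drawn with separated charges? And by how much does that number differ among these three levels, for this one saddle point?

On the convention: barriers are counted from the minimum at the reactant end of the path; unless something else is named they are given in electronic energy, in the gas phase, at B3LYP-D3(BJ)/def2-SVP. The optimisation level yields a barrier in electronic energy above the minimum at the reactant end of the path at B3LYP-D3(BJ)/def2-SVP in the gas phase that comes to 80.9 kcal/mol. For the reaction itself it yields a 48.8 kcal/mol reaction energy in electronic energy between the minima at the two ends of the path at B3LYP-D3(BJ)/def2-SVP in the gas phase.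

The next level to consider assigns the step a barrier in electronic energy above the minimum at the reactant end of the path at M06-2X/def2-TZVP//B3LYP-D3(BJ)/def2-SVP in the gas phase that comes to 80.8 kcal/mol. As for the shift, going from B3LYP-D3(BJ)/def2-SVP to M06-2X/def2-TZVP//B3LYP-D3(BJ)/def2-SVP, in electronic energy in the gas phase, moves the barrier, counted from the minimum at the reactant end of the path, by 0.0 kcal/mol, which counts as about the same. The corresponding single points on the two minima lead to a 52.0 kcal/mol reaction energy in electronic energy between the minima at the two ends of the path at M06-2X/def2-TZVP//B3LYP-D3(BJ)/def2-SVP in the gas phase.

The third level returns a barrier in electronic energy above the minimum at the reactant end of the path at ωB97M-V/def2-TZVP//B3LYP-D3(BJ)/def2-SVP in the gas phase that comes to 78.9 kcal/mol, accompanied by a 48.9 kcal/mol reaction energy in electronic energy between the minima at the two ends of the path at ωB97M-V/def2-TZVP//B3LYP-D3(BJ)/def2-SVP in the gas phase. For the barrier, going from B3LYP-D3(BJ)/def2-SVP to ωB97M-V/def2-TZVP//B3LYP-D3(BJ)/def2-SVP, in electronic energy in the gas phase, lowers the barrier, counted from the minimum at the reactant end of the path, by 2.0 kcal/mol.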